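Let us start at the reactant end of the path, before any bond has started to change. Here is the whole step as drawn, with labels on the reacting atoms: `COc1ccccc1[C:9]1=[C:7](C(F)(F)F)[CH2:4][S:6](=O)(=O)[CH2:1]1>>COc1ccccc1[C:9]([C:7](C(F)(F)F)=[CH2:4])=[CH2:1].O=[S:6]=O`. Take the left side of the arrow and read it slowly. You see a five-membered ring with a sulfur atom in it, and that sulfur carries two oxygens. Now walk round the ring. S6 is joined to the methylene carbon C4, C4 is joined to C7, C7 is joined by a double bond to C9, C9 is joined to the methylene carbon C1, and C1 closes the ring back to S6. What hangs on this ring? C7 bears the trifluoromethyl group, and C9 bears a phenyl ring with a methoxy group on it. The step drawn here, read from left to right, is a cheletropic loss of sulfur dioxide from a 3-sulfolene to a diene.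

What has to change? Look at the right side of the arrow. There you find sulfur with its two oxygens as `O=[S:6]=O`, and the carbons of the ring stand in the open diene `[CH2:1]=[C:9]([C:7](=[CH2:4])C(F)(F)F)c1ccccc1OC`. Sulfur has no carbon left on that side, so C4-S6 breaks and C1-S6 breaks. C4-C7 rises to a double bond. C9-C1 rises to a double bond. C7-C9 drops to a single bond. The trifluoromethyl group stays on C7 and the phenyl ring stays on C9, on both sides of the arrow.

That leaves you with some open questions. How high is the barrier? Where on the path does the transition state lie? And do the two bonds to sulfur change together or one after the other?

Two conventions, then we walk. For the numbers that come, the level is B3LYP-D3(BJ)/def2-SVP in the gas phase and the energies are given in electronic energy, unless something else is named; a barrier is counted from the minimum at the reactant end of the path. Also, the bond orders are of Wiberg's kind, in the IAO basis.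

Keep your eye on S6 and its two carbon neighbours, C4 and C1. 1% into the stretch of the path in which the bonds change, the electronic energy at B3LYP-D3(BJ)/def2-SVP in the gas phase stands at 4.8 kcal/mol above the minimum at the reactant end of the path; C4-S6 is 1.88 Å long (bond order 0.70), C1-S6 is 1.86 Å long (0.71).

How high is the climb? It comes out as a barrier of 20.9 kcal/mol in electronic energy above the minimum at the reactant end of the path at B3LYP-D3(BJ)/def2-SVP in the gas phase. Beside it stands a barrier of 35.6 kcal/mol in electronic energy above the minimum at the reactant end of the path at ωB97M-V/def2-TZVP//B3LYP-D3(BJ)/def2-SVP in the gas phase.

And where on the path is that top? The transition state lies at 50% of the stretch of the path in which the bonds change, and judged by how far the bond changes have come, the transition state is central. In how many stages does the change run? Along the path the bonds change in one stage.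

Now set the two bonds to sulfur against each other. Where along the stretch does each of them reach the middle of its change? C4-S6 is half changed at 43% of the stretch of the path in which the bonds change, and C1-S6 is half changed at 49% of that stretch.

Go over the top now, and look once again at S6 and the two carbons it is letting go of. 77% into the stretch of the path in which the bonds change, the electronic energy at B3LYP-D3(BJ)/def2-SVP in the gas phase stands at 15.1 kcal/mol above the minimum at the reactant end of the path; C4-S6 is 2.69 Å long (bond order 0.10), C1-S6 is 2.59 Å long (0.13). Note that the point at 77% of that stretch is not the path's end: its energy stands 15.3 kcal/mol above the minimum at the product end of the path. The whole step has a reaction energy of -0.2 kcal/mol in electronic energy between the minima at the two ends of the path at B3LYP-D3(BJ)/def2-SVP in the gas phase. A basis as small as def2-SVP describes oxidised sulfur poorly. On the same geometries the more reliable ωB97M-V/def2-TZVP gives this step a reaction energy of +13.1 kcal/mol. In electronic energy the step is therefore uphill, not downhill.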